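Start with the drawing, `O=C[C@]1(c2ccccc2)C[C@@H:3]2[C:7](=O)[O:6][C@H:9]1[CH:1]=[CH:5]2>>O=[C:7]=[O:6].O=C[C@]1(c2ccccc2)C[CH:3]=[CH:5][CH:1]=[CH:9]1`, and read off what sits on or next to the reacting atoms. C3 and C9 are the two bridgeheads of a bicycle, and each carries one hydrogen. Three bridges join them. One bridge is the ester group: C7, with its carbonyl oxygen, stands on C3, and the ring oxygen O6 stands on C9. Another is the pair C1 and C5, joined by a double bond as drawn, with C1 on C9 and C5 on C3. The third is a methylene group on C3 bonded to a quaternary carbon on C9. What does that quaternary carbon carry? A phenyl group and a formyl group, so both stand next to C9 and neither stands on a labelled atom. Each of the three rings you can trace through the bicycle has six members.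

Now, which bonds must go? Compare the two sides of the arrow and you find that C3-C7 breaks and C9-O6 breaks. That frees the ester bridge, and O6-C7 rises to a double bond. The product of that bridge is carbon dioxide, `O=C=O`. What remains on the other side? The remaining piece is `O=C[C@@]1(c2ccccc2)[CH:9]=[CH:1][CH:5]=[CH:3]C1`, and its one non-aromatic ring holds six carbons. Walk along that ring and you meet C3, C5, C1 and C9 in a row. C3-C5 rises to a double bond, C1-C9 rises to a double bond, and C5-C1 drops to a single bond. C3 keeps its methylene group, and C9 keeps its quaternary carbon with the phenyl and formyl groups. Count it up: two bonds break, none forms, and four change their order. How high is the barrier for this step?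

Each number in a solvent rests on single points at the gas-phase geometries, in electronic energy at B3LYP-D3(BJ)/def2-SVP, and is set against the gas phase; the barrier is counted from the minimum at the reactant end of the path; up to 0.5 kcal/mol counts as about the same. For this step the calculation gives a barrier of 31.8 kcal/mol in the gas phase. With the conductor-like model, acetonitrile lowers the barrier by 1.9 kcal/mol; toluene lowers it by 0.9 kcal/mol. With SMD, acetonitrile lowers the barrier by 1.7 kcal/mol; toluene lowers it by 0.8 kcal/mol. For each solvent the two continuum models, the conductor-like one and SMD, give barriers within 0.5 kcal/mol of each other. Charges are IAO charges. The labelled atoms are the bridgeheads C3 and C9, the alkene carbons C1 and C5, and the carbon C7 and ring oxygen O6 of the ester group; at them C3-C7 and C9-O6 break, C3-C5, C1-C9 and O6-C7 rise to double bonds, and C5-C1 drops to a single bond. At the transition state the labelled atoms bear about as much charge, signs aside, as at the reactant end of the path. Of every 100 steps computed alike whose labelled atoms bear about as much charge, signs aside, at the transition state, acetonitrile in the conductor-like model lowers the barrier in 47, leaves it about the same in 35 and raises it in 18: this step is one of the 47 with the lower barrier; in SMD acetonitrile lowers this step's barrier. With the geometries unchanged, a better level, ωB97M-V/def2-TZVP, gives this step a gas-phase barrier of 39.1 kcal/mol.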